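Let us start with what is drawn on the board, `N[C:2](=O)[NH:7]O[C:6](O)=[O:4]`. C2 is a carbonyl carbon that carries an amino group on one side and N7 on the other. N7 bears one hydrogen and is bonded to an oxygen, and that oxygen leads on to C6. C6 carries a hydroxyl group and the carbonyl oxygen O4. In the product, `N[C:2](=O)[O:4][C:6]1(O)O[NH:7]1`, C6 sits in a three-membered ring with N7 and the bridging oxygen, and O4 now links C6 to C2. Reading one drawing against the other, N7-C6 forms, C2-O4 forms, N7-C2 breaks, and C6-O4 drops to a single bond. The reacting atoms N7, C6, O4 and C2 make a ring of four atoms at the transition state.

What would we say with only these drawings in front of us? The forecaster reasoned that the lone pair on N7 would add to C6 as the opening motion. It reasoned that this addition would push electron density onto O4, which should then attack C2. The forecaster thought the cleavage of N7-C2 would trail, since it judged this the strongest bond to be broken. It pictured a single transition state, yet it expected a phase of ring closure and then a separate phase of acyl transfer. The forecaster argued that the product should lie high above the reactant, so the transition state should look like the product. It also expected a very high barrier, since a strong bond would be given up and a small ring with a weak nitrogen-oxygen bond would be made.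

Now we walk along the path. Two conventions go on the board: unless something else is named, an energy here is an electronic energy at B3LYP-D3(BJ)/def2-SVP in the gas phase, and a barrier is counted from the minimum at the reactant end of the path, and bond orders are Wiberg bond orders in the IAO basis.

We look at the three distances around N7 and C2 where the bond changes begin: 2% into the stretch of the path in which the bonds change, the electronic energy at B3LYP-D3(BJ)/def2-SVP in the gas phase stands at 26.6 kcal/mol above the minimum at the reactant end of the path; N7-C6 is 2.01 Å long (bond order 0.08), C2-O4 is 2.58 Å long (0.01), N7-C2 is 1.44 Å long (0.96). Which of the three bonds is the one to watch from here? On the ring closure, N7-C6 reaches half of its change at 31% of the stretch of the path in which the bonds change. For the amide-type bond, N7-C2 reaches half of its change at 53% of that stretch. As to the sequence, the blind forecast that N7-C6 would change before N7-C2 along the path holds: along the path N7-C2 lags behind N7-C6. The new bond from O4 to C2 has its own mark: C2-O4 reaches half of its change at 69% of the stretch of the path in which the bonds change. So the guess that the cleavage of N7-C2 would also trail the attack of O4 on C2 does not hold.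

Where does the top of the hill stand among these marks? In the calculation, the transition state comes at 62% of that stretch. The blind forecast that the transition state would be late holds: judged by how far the bond changes have come, the transition state is late. Concerning the profile as a whole, the forecast that the path would run in two stages does not hold: the path runs in one stage.

How high is that top? The path itself shows a barrier of 70.8 kcal/mol in electronic energy above the minimum at the reactant end of the path at B3LYP-D3(BJ)/def2-SVP in the gas phase. A single point on the same geometry yields a barrier of 69.4 kcal/mol in electronic energy above the minimum at the reactant end of the path at ωB97M-V/def2-TZVP//B3LYP-D3(BJ)/def2-SVP in the gas phase. On the height, the blind forecast of 52.0 kcal/mol for the barrier in electronic energy above the minimum at the reactant end of the path at B3LYP-D3(BJ)/def2-SVP in the gas phase was 18.8 kcal/mol too low.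

What remains is the far end, where we look at the same three distances once again: 100% into the stretch of the path in which the bonds change, the electronic energy at B3LYP-D3(BJ)/def2-SVP in the gas phase stands at 44.0 kcal/mol above the minimum at the reactant end of the path; N7-C6 is 1.42 Å long (bond order 0.93), C2-O4 is 1.49 Å long (0.80), N7-C2 is 2.34 Å long (0.04).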